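A forecaster looking at this case saw the structures, the bonds that change, the level of theory and the medium. It could not see any energy, any distance or any bond order from the calculation. The step as drawn is `O=[C:3]1[CH2:9][CH:8]=[C:1](Cl)[C@H:5](c2ccccc2)[O:7]1>>O=[C:3]=[O:7].Cl/[C:1]([CH:8]=[CH2:9])=[CH:5]/c1ccccc1`. As drawn, from left to right, this step is a retro-hetero-Diels-Alder loss of carbon dioxide from a 3,6-dihydro-2-pyranone to a diene.

The reactant ring has six atoms: C3, C9, C8, C1, C5 and O7. C3 carries the carbonyl oxygen, C1 carries the chlorine and C5 carries the phenyl group. Two bonds break, C9-C3 and C5-O7. C9-C8 rises to a double bond and C1-C5 rises to a double bond, while C8-C1 drops to a single bond. O7-C3 rises to a double bond as well. C3 and O7 leave as `O=C=O`, and C1, C5, C8 and C9 remain in the diene `C=C/C(Cl)=C\c1ccccc1`.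

The forecaster reasoned that two strong sigma bonds would have to stretch far before the new pi system paid anything back. It expected the phenyl and chloro groups to trim the barrier somewhat from what a bare ring would need. The forecaster judged that these two effects would fix its figure for the barrier. At C5 the forecaster expected the phenyl group to spread the partial radical or cationic character that would develop as C5-O7 lengthened. The forecaster thought that C9-C3 would find no comparable help and that it would lag behind. It concluded that the transition state would show C5-O7 stretched beyond C9-C3, with a guessed length for each. The forecaster assumed that the step would be close to thermoneutral or mildly uphill in electronic energy. It reasoned that such a step should have a late transition state, with both bonds largely broken.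

The calculation allows these questions to be taken one at a time, and the energies come first. Energies are given in electronic energy at ωB97M-V/def2-TZVP//B3LYP-D3(BJ)/def2-SVP in the gas phase, unless something else is named, and a barrier is counted from the minimum at the reactant end of the path. The step as a whole carries a reaction energy in electronic energy between the minima at the two ends of the path at ωB97M-V/def2-TZVP//B3LYP-D3(BJ)/def2-SVP in the gas phase that comes to 0.3 kcal/mol. The climb to the saddle point comes out as a barrier of 47.5 kcal/mol in electronic energy above the minimum at the reactant end of the path at ωB97M-V/def2-TZVP//B3LYP-D3(BJ)/def2-SVP in the gas phase. The blind forecast of 38.0 kcal/mol for the barrier in electronic energy above the minimum at the reactant end of the path at ωB97M-V/def2-TZVP//B3LYP-D3(BJ)/def2-SVP in the gas phase came out 9.5 kcal/mol too low.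

Next comes the geometry, beginning with the bond between the methylene carbon and the carbonyl carbon. The optimised structures have a C9-C3 distance of 1.52 Å at the reactant end of the path and a C9-C3 distance of 1.78 Å at the transition state. The forecast of 2.02 Å for C9-C3 came out 0.24 Å too long. The other breaking bond joins the ring oxygen to the carbon bearing the phenyl group. For this bond the calculation has a C5-O7 distance of 1.44 Å at the reactant end of the path and a C5-O7 distance of 2.25 Å at the transition state. For this carbon-oxygen distance, the forecast of 2.20 Å for C5-O7 came out 0.05 Å too short, which counts as a hit.

The next question is the state of all the changing bonds at the saddle point. By bond order is meant the Wiberg bond order in the IAO basis, by charge the IAO charge, at B3LYP-D3(BJ)/def2-SVP. The two breaking bonds appear as C9-C3 with a bond order of 0.60 at the transition state and C5-O7 with a bond order of 0.23. The three bonds that end as double bonds appear as C9-C8 with a bond order of 1.28, C1-C5 with a bond order of 1.36 and O7-C3 with a bond order of 1.52. The bond that ends as a single bond appears as C8-C1 with a bond order of 1.45.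

Two atoms of the departing fragment can be followed by charge. The ring oxygen passes from a charge of -0.34 e on O7 at the reactant end of the path to a charge of -0.45 e on O7 at the transition state. The carbonyl carbon passes from a charge of 0.52 e on C3 at the reactant end of the path to a charge of 0.54 e on C3 at the transition state.

What remains is the course of the path and the position of the saddle point on it. The path runs in one stage. Along the path C5-O7 changes before C9-C3, and at the transition state, C9-C3 is less advanced than C5-O7. The calculation assigns the saddle point a synchronicity of 0.66 at the transition state. C9-C3 stands at 37% of its change in bond order at the transition state, and C5-O7 stands at 75% of its change in bond order. The two breaking bonds have made 56% of their change in bond order on average. The blind forecast that the transition state would be late does not hold: the saddle point is central.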